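`O=[C:1]=[CH:4]Br.COC(OC)[CH:3]=[O:7]>>COC(OC)[C@@H:3]1[C@H:4](Br)[C:1](=O)[O:7]1`

`O=[C:1]=[CH:4]F.COC(OC)[CH:3]=[O:7]>>COC(OC)[C@H:3]1[C@@H:4](F)[C:1](=O)[O:7]1`

Read from left to right, both reactions drawn here are of one class: each is a [2+2] cycloaddition of a ketene with a carbonyl compound to a beta-lactone.

What stays the same in both reactions is the aldehyde partner, dimethoxyacetaldehyde, whose carbonyl carbon C3 carries one hydrogen and a carbon bearing two methoxy groups, and whose carbonyl oxygen is O7. In both the bromo member and the fluoro member this aldehyde meets a monosubstituted ketene, in which C1 is the central carbon, doubly bonded to its oxygen and to C4, and C4 is the terminal carbon, carrying one hydrogen and one halogen. Two bonds form, C4-C3 and C1-O7, and as drawn none breaks. C4-C1 drops to a single bond, and C3-O7 drops to a single bond. The one group that is changed is the halogen: bromine in the bromo member, fluorine in the fluoro member. It sits directly on C4, one end of the new C4-C3 bond. Each product is a four-membered ring of one oxygen and three carbons. Its atoms run C3, C4, C1, O7, with C1 keeping its exocyclic carbonyl oxygen, C4 carrying hydrogen and the halogen, and C3 carrying hydrogen and the dimethoxymethyl group.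

Both media are asked on one set of geometries, optimised in the gas phase; electronic energy and the level B3LYP-D3(BJ)/def2-SVP hold for every barrier here; for either member a barrier is the height above the separated molecules; at 1.0 kcal/mol or less a gap counts as too close to call.

In the gas phase the barrier is 15.5 kcal/mol for the bromo member and 6.9 kcal/mol for the fluoro member; between the two lies a gap of 8.6 kcal/mol, the fluoro member being the lower.

The barriers in a conductor-like polarizable continuum model of acetonitrile are 16.5 kcal/mol for the bromo member and 8.0 kcal/mol for the fluoro member, a gap of 8.5 kcal/mol with the fluoro member as the lower.

Set against the gas phase, the conductor-like model of acetonitrile moves the bromo member's barrier by +1.0 kcal/mol and the fluoro member's by +1.1 kcal/mol: the gap (the fluoro member's barrier less the bromo member's) goes from -8.6 kcal/mol to -8.5 kcal/mol and so moves by 0.1 kcal/mol.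

With 455 pairs of 355 reactions of this class counted, a single barrier moves by a median of 0.9 kcal/mol, the gap of a pair by a median of 0.7 kcal/mol, signs left aside; eight of ten gaps keep within 1.5 kcal/mol; among the 332 pairs with a called gap in the gas phase the order is the same in the conductor-like model of acetonitrile for 306, the other way round for 5 and too close to call for 21; this pair is one of those counted.

When a further pair of the class is taken up, what the gap is in the gas phase serves as the estimate in the conductor-like model of acetonitrile, and 1.5 kcal/mol is what eight of ten keep within; the barriers themselves move somewhat further: 0.9 kcal/mol in the median against 0.7 kcal/mol, less than twice as far; these numbers are on the change of medium alone, not on how true the continuum model is.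

This pair's gap moves by 0.1 kcal/mol, within the 1.5 kcal/mol that eight of ten keep; the fluoro member has the lower barrier in the gas phase and in the conductor-like model of acetonitrile alike: the order holds.

How often such an estimate holds was counted on some computed cases of the class; for further cases it may hold less often.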